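`C=CC[N+:3](=[CH2:1])[O-:9].CCC[CH:5]=[CH2:7]`

Which number is the barrier of the step below, when one saddle point can be quoted in several ways? In the first reactant, N3 carries an allyl group, the methylene carbon C1 and the oxygen O9, with a formal positive charge on N3 and a formal negative charge on O9. In the second reactant, C5 bears a propyl group and C7 is a methylene end. The step as drawn is `C=CC[N+:3](=[CH2:1])[O-:9].CCC[CH:5]=[CH2:7]>>C=CC[N:3]1[CH2:1][CH2:7][C@H:5](CCC)[O:9]1`. C1-C7 and O9-C5 form, so a ring of five atoms closes. C1-N3 drops to a single bond, and so does C7-C5. The step drawn here, read from left to right, is a 1,3-dipolar cycloaddition of a nitrone to an alkene.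

The forecaster judged the nitrone small and the alkene unactivated, and it expected one concerted barrier. The forecaster reasoned that two pi bonds would give way to two new single bonds, and it concluded that the step should be exothermic. It thought that the nitrone would give up its delocalization.

Unless the sentence names something else, read every energy as electronic energy at ωB97M-V/def2-TZVP on geometries from B3LYP-D3(BJ)/def2-SVP in the gas phase and every barrier as measured from the separated molecules. This step's numbers are for its endo transition state, which lies above the exo one. The calculation finds a barrier of 12.4 kcal/mol above the separated molecules, in electronic energy at ωB97M-V/def2-TZVP//B3LYP-D3(BJ)/def2-SVP in the gas phase. The blind forecast of 15.0 kcal/mol for the barrier in electronic energy above the separated molecules at ωB97M-V/def2-TZVP//B3LYP-D3(BJ)/def2-SVP in the gas phase proved 2.6 kcal/mol too high.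

Zero-point energy comes next, with a barrier of 13.9 kcal/mol above the separated molecules, in electronic energy with zero-point energy at ωB97M-V/def2-TZVP//B3LYP-D3(BJ)/def2-SVP in the gas phase. Enthalpy gives a barrier of 13.3 kcal/mol above the separated molecules, in enthalpy at ωB97M-V/def2-TZVP//B3LYP-D3(BJ)/def2-SVP in the gas phase. In free energy the step faces a barrier of 26.6 kcal/mol above the separated molecules, in free energy (harmonic, 1 atm) at ωB97M-V/def2-TZVP//B3LYP-D3(BJ)/def2-SVP in the gas phase. The treatment of low modes after Grimme gives each vibration an entropy between that of a harmonic oscillator and that of a free rotor, closer to the rotor the softer the vibration, while zero-point energy and enthalpy stay harmonic. With that treatment the step carries a barrier of 27.3 kcal/mol above the separated molecules, in free energy (low modes after Grimme, 1 atm) at ωB97M-V/def2-TZVP//B3LYP-D3(BJ)/def2-SVP in the gas phase. The other standard state brings a barrier of 24.7 kcal/mol above the separated molecules, in free energy (harmonic, 1 M) at ωB97M-V/def2-TZVP//B3LYP-D3(BJ)/def2-SVP in the gas phase. Its low-mode counterpart is a barrier of 25.4 kcal/mol above the separated molecules, in free energy (low modes after Grimme, 1 M) at ωB97M-V/def2-TZVP//B3LYP-D3(BJ)/def2-SVP in the gas phase.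

Now the kind of energy stays fixed and the method changes. Level after level on the same structures (the saddle point and the minima on both sides, from B3LYP-D3(BJ)/def2-SVP), the barrier in electronic energy above the separated molecules in the gas phase reads 7.1 kcal/mol at B3LYP-D3(BJ)/def2-SVP, 13.3 kcal/mol at B3LYP/6-31G(d), 11.7 kcal/mol at B3LYP-D3(BJ)/def2-TZVP, 5.9 kcal/mol at PBE0-D3(BJ)/def2-SVP and 12.4 kcal/mol at ωB97M-V/def2-TZVP. Three comparisons start from the level of the geometries. First, set against B3LYP-D3(BJ)/def2-SVP, B3LYP/6-31G(d)//B3LYP-D3(BJ)/def2-SVP raises the barrier, counted from the separated molecules, by 6.2 kcal/mol; both barriers are in electronic energy in the gas phase. Next, set against B3LYP-D3(BJ)/def2-SVP, B3LYP-D3(BJ)/def2-TZVP//B3LYP-D3(BJ)/def2-SVP raises the barrier, counted from the separated molecules, by 4.6 kcal/mol; both barriers are in electronic energy in the gas phase. Then, set against B3LYP-D3(BJ)/def2-SVP, PBE0-D3(BJ)/def2-SVP//B3LYP-D3(BJ)/def2-SVP lowers the barrier, counted from the separated molecules, by 1.2 kcal/mol; both barriers are in electronic energy in the gas phase.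

A continuum medium enters last. At B3LYP-D3(BJ)/def2-SVP, in electronic energy, a conductor-like polarizable continuum model of acetonitrile in place of the gas phase raises the barrier, counted from the separated molecules, by 2.6 kcal/mol. Beside that, at B3LYP-D3(BJ)/def2-SVP, in electronic energy, the SMD (solvation model based on density) continuum model of acetonitrile in place of the gas phase raises the barrier, counted from the separated molecules, by 2.1 kcal/mol. At B3LYP-D3(BJ)/def2-SVP, in electronic energy, a conductor-like polarizable continuum model of toluene in place of the gas phase raises the barrier, counted from the separated molecules, by 1.4 kcal/mol. Beside that, at B3LYP-D3(BJ)/def2-SVP, in electronic energy, the SMD (solvation model based on density) continuum model of toluene in place of the gas phase raises the barrier, counted from the separated molecules, by 1.2 kcal/mol.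

Where does the step lead? The path ends with a reaction energy that comes to -32.2 kcal/mol between the minima at the two ends of the path, in electronic energy at ωB97M-V/def2-TZVP//B3LYP-D3(BJ)/def2-SVP in the gas phase. The geometry's level shows a reaction energy that comes to -27.3 kcal/mol between the minima at the two ends of the path, in electronic energy at B3LYP-D3(BJ)/def2-SVP in the gas phase. The step delivers a reaction energy that comes to -37.3 kcal/mol between the separate, relaxed molecules of the two sides, in electronic energy at ωB97M-V/def2-TZVP//B3LYP-D3(BJ)/def2-SVP in the gas phase. The blind forecast of -30.0 kcal/mol for the reaction energy in electronic energy between the separate, relaxed molecules of the two sides at ωB97M-V/def2-TZVP//B3LYP-D3(BJ)/def2-SVP in the gas phase proved 7.3 kcal/mol too high.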